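Notes to self on one step, read forward from the drawing. The forecaster could see the structures, the bonds that change, the level and the medium. It could not see a single number of the calculation: no energy, no length, no bond order. What it had in front of it was this step: `CC(C)[N:2]=[N+:6]=[N-:5].N#CC[CH:7]=[CH2:3]>>CC(C)[N:2]1[N:6]=[N:5][C@@H:7](CC#N)[CH2:3]1`.

The step drawn here, read from left to right, is a 1,3-dipolar cycloaddition of an azide to an alkene.

Partner A is `CC(C)[N:2]=[N+:6]=[N-:5]`, which bears N2, N5 and N6, and partner B is `[CH2:3]=[CH:7]CC#N`, which bears C3 and C7.

Now the drawing, atom by atom. N2 carries the isopropyl group and stands at one end of the chain of three nitrogens. N6 is the middle nitrogen, with the formal plus charge, and N5 is the far end, with the formal minus charge. In partner B, C3 is the terminal methylene carbon of the double bond. C7 is the inner carbon of that double bond, and it carries a methylene group that bears the cyano group. Two bonds form, N2-C3 and N5-C7. N2-N6 drops to a single bond and so does C3-C7. The product is a five-membered ring of N2, N6, N5, C7 and C3, with the isopropyl group still on N2 and the cyanomethyl group on C7.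

The forecaster began with the alkene and judged it essentially unactivated. It reasoned that the cyano group could only withdraw inductively from one methylene away. The forecaster judged the azide electronically ordinary under its plain alkyl group. It concluded that nothing in either molecule would strongly stabilise the transition state. The forecaster expected a barrier like that of an azide adding to a simple alkene. It reasoned that freezing two molecules into one ordered arrangement should add a free-energy cost on top of the electronic barrier.

For the geometry, the forecaster expected the two new bonds to form unequally. N2-C3 at the unsubstituted terminal carbon should be the more advanced one, and N5-C7 should lag at the carbon bearing the cyanomethyl group. The forecaster reasoned that a strongly exergonic reaction would put the transition state neither at the outset nor near the ring geometry, so it judged the saddle point to be central.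

Now the calculation, starting from the saddle point, where the reacting atoms form a ring of five atoms. The optimised structure has N2-C3 measuring 2.11 Å at the transition state. The forecast of 2.15 Å for N2-C3 proved 0.04 Å too long, which counts as a hit. Across the other side of the ring the geometry shows N5-C7 measuring 2.16 Å. The forecast of 2.35 Å for N5-C7 proved 0.19 Å too long. Side by side, N5-C7 at the transition state, 2.16 Å, is longer than N2-C3, 2.11 Å. For scale, the path also holds N2-C3 measuring 1.47 Å at the product end of the path and N5-C7 measuring 1.49 Å.

Bond orders give a second reading of the same saddle point. The charges are IAO charges and the bond orders are of Wiberg's kind, in the IAO basis, at B3LYP-D3(BJ)/def2-SVP. Across the forming bonds the calculation has N2-C3 with a bond order of 0.36 at the transition state and N5-C7 with a bond order of 0.35. The older bonds stand at N2-N6 with a bond order of 1.45, N6-N5 with a bond order of 2.07 and C3-C7 with a bond order of 1.55. Worth writing down for the pair that closes the ring: at the transition state, N2-C3 and N5-C7 are about equally far along. Does the path break into parts? The path has a single stage. And how far along is the saddle point, counted against the whole change? The two forming bonds have made 36% of their change in bond order on average at the transition state. The blind forecast that the transition state would be central does not hold: the saddle point is early.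

Energies come in now. For everything that comes next, unless something else is named, an energy here is a free energy (low modes after Grimme, 1 atm) at ωB97M-V/def2-TZVP on geometries from B3LYP-D3(BJ)/def2-SVP in the gas phase and a barrier is counted from the separated molecules. Overall the step comes out with a reaction energy of -13.1 kcal/mol between the separate, relaxed molecules of the two sides, in free energy (low modes after Grimme, 1 atm) at ωB97M-V/def2-TZVP//B3LYP-D3(BJ)/def2-SVP in the gas phase.

Which pairing of frontier orbitals sits closer across the two partners? The gap from the HOMO of partner A to the LUMO of partner B at B3LYP-D3(BJ)/def2-SVP, 6.7 eV, is smaller than the gap from the HOMO of partner B to the LUMO of partner A at B3LYP-D3(BJ)/def2-SVP, 7.1 eV.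

Next, the price of reaching the saddle-point shapes. The electronic distortion energy of partner A at B3LYP-D3(BJ)/def2-SVP in the gas phase, 21.3 kcal/mol, is larger than that of partner B, 7.4 kcal/mol. Bringing the distorted partners into contact completes the account: the 21.3 kcal/mol of electronic energy to distort partner A, the 7.4 kcal/mol of electronic energy to distort partner B and the electronic interaction energy of -18.0 kcal/mol between them add up to the barrier of 10.7 kcal/mol in electronic energy above the separated molecules at B3LYP-D3(BJ)/def2-SVP in the gas phase.

Last comes the climb the whole step has to make, where the calculation arrives at a barrier of 32.4 kcal/mol above the separated molecules, in free energy (low modes after Grimme, 1 atm) at ωB97M-V/def2-TZVP//B3LYP-D3(BJ)/def2-SVP in the gas phase. The blind forecast of 34.0 kcal/mol for the barrier in free energy (low modes after Grimme, 1 atm) above the separated molecules at ωB97M-V/def2-TZVP//B3LYP-D3(BJ)/def2-SVP in the gas phase proved 1.6 kcal/mol too high, which counts as a hit.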